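Can you walk me through this step: which bonds change, and how high is the barrier?

Let us start with the drawing: `CS(=O)(=O)[C-:9]([N+:5](C)=[CH2:2])[C:7](C1CC1)=[O:4]>>CS(=O)(=O)[C:9]1=[C:7](C2CC2)[O:4][CH2:2][N:5]1C`. C9 carries the formal negative charge and has three neighbours: the methylsulfonyl group, N5 and the acyl carbon C7. N5 carries the formal positive charge, a methyl group and a double bond to the methylene end, C2. C7 carries a cyclopropyl group and a double bond to O4.

As drawn, from left to right, this step is a ring closure of an acyl azomethine ylide to a 4-oxazoline.

Now compare the two sides of the arrow. The ring of the product has five members. One new bond is drawn: C2-O4 forms. The rest is a shift of bonding within the chain. C7-O4 drops to a single bond, N5-C2 drops to a single bond, and C9-C7 rises to a double bond.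

Before we look at the saddle point, a note on terms: the charges are IAO charges and the bond orders are of Wiberg's kind, in the IAO basis, at B3LYP-D3(BJ)/def2-SVP. Four questions are open. How long is the new bond at the transition state? How far has each of the four bonds moved there? Do the charges on the two atoms that meet shift on the way? And how high is the climb?

The optimised structure has a C2-O4 distance of 2.08 Å at the transition state, and the finished ring has a C2-O4 distance of 1.46 Å at the product end of the path. At the saddle point the new bond shows a C2-O4 bond order of 0.33 at the transition state, and C2-O4 has made 29% of its change in bond order. Around it, the calculation has a C7-O4 bond order of 1.45, an N5-C2 bond order of 1.49 and a C9-C7 bond order of 1.33. This is an early transition state.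

Next, the two atoms that meet. The methylene end shows C2 with a charge of -0.12 e at the reactant end of the path and C2 with a charge of -0.02 e at the transition state. The oxygen end shows O4 with a charge of -0.51 e at the reactant end of the path and O4 with a charge of -0.47 e at the transition state.

That leaves the energies, and here is how to read them: unless the sentence names something else, read every energy as electronic energy at ωB97M-V/def2-TZVP on geometries from B3LYP-D3(BJ)/def2-SVP in the gas phase and every barrier as measured from the reactant at its lowest located minimum. The calculation gives the climb as a barrier of 1.6 kcal/mol above the reactant at its lowest located minimum, in electronic energy at ωB97M-V/def2-TZVP//B3LYP-D3(BJ)/def2-SVP in the gas phase. The step ends with a -16.3 kcal/mol reaction energy between the reactant and the product, each at its lowest located minimum, in electronic energy at ωB97M-V/def2-TZVP//B3LYP-D3(BJ)/def2-SVP in the gas phase.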